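Let us start with what is on the board: `C[C@:1]1(F)[CH:5]=[CH:3][O:4]1>>C/[C:1](F)=[CH:5]\[CH:3]=[O:4]`. The molecule on the left is a four-membered ring. C1 carries a methyl group and a fluorine, and it is bonded to the ring oxygen O4 and to C5. C5 and C3 each carry one hydrogen and share the ring double bond, and C3 is bonded to O4. So both substituents sit on C1, and the oxygen sits next to it.

Now we compare the two sides. O4-C1 breaks. C3-C5 drops to a single bond. O4-C3 rises to a double bond, and so does C5-C1. On the right we have an open chain, with the methyl group and the fluorine still on C1.

The step drawn here, read from left to right, is a four-electron ring opening of a 2H-oxete.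

The saddle point and the minima on both sides were optimised at B3LYP-D3(BJ)/def2-SVP, and every other level we use is a single point on those geometries. How high is the saddle point at each level? And how many kcal/mol separate each of those levels from the geometry's own? Barriers are counted from the reactant at its lowest located minimum; unless something else is named they are given in electronic energy, in the gas phase, at B3LYP-D3(BJ)/def2-SVP.

Our starting value is a 19.7 kcal/mol barrier in electronic energy above the reactant at its lowest located minimum at B3LYP-D3(BJ)/def2-SVP in the gas phase. We take the basis sets now, and the board gets an 18.5 kcal/mol barrier in electronic energy above the reactant at its lowest located minimum at B3LYP-D3(BJ)/6-31G(d)//B3LYP-D3(BJ)/def2-SVP in the gas phase. Beneath it we write a 17.9 kcal/mol barrier in electronic energy above the reactant at its lowest located minimum at B3LYP-D3(BJ)/def2-TZVP//B3LYP-D3(BJ)/def2-SVP in the gas phase. Then we change the name of the method, and the next line reads as a 23.1 kcal/mol barrier in electronic energy above the reactant at its lowest located minimum at PBE0-D3(BJ)/def2-SVP//B3LYP-D3(BJ)/def2-SVP in the gas phase. Beside that goes a 24.2 kcal/mol barrier in electronic energy above the reactant at its lowest located minimum at ωB97X-D/def2-SVP//B3LYP-D3(BJ)/def2-SVP in the gas phase. The list closes with a 23.0 kcal/mol barrier in electronic energy above the reactant at its lowest located minimum at ωB97M-V/def2-TZVP//B3LYP-D3(BJ)/def2-SVP in the gas phase.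

What about the two ends of the step, the ring on the left and the open chain on the right? For the same levels in the same order, we have a reaction energy in electronic energy between the separate, relaxed molecules of the two sides at B3LYP-D3(BJ)/def2-SVP in the gas phase that comes to -28.0 kcal/mol and a reaction energy in electronic energy between the separate, relaxed molecules of the two sides at B3LYP-D3(BJ)/6-31G(d)//B3LYP-D3(BJ)/def2-SVP in the gas phase that comes to -28.0 kcal/mol. The next two entries are a reaction energy in electronic energy between the separate, relaxed molecules of the two sides at B3LYP-D3(BJ)/def2-TZVP//B3LYP-D3(BJ)/def2-SVP in the gas phase that comes to -28.2 kcal/mol and a reaction energy in electronic energy between the separate, relaxed molecules of the two sides at PBE0-D3(BJ)/def2-SVP//B3LYP-D3(BJ)/def2-SVP in the gas phase that comes to -23.5 kcal/mol. The remaining two are a reaction energy in electronic energy between the separate, relaxed molecules of the two sides at ωB97X-D/def2-SVP//B3LYP-D3(BJ)/def2-SVP in the gas phase that comes to -23.9 kcal/mol and a reaction energy in electronic energy between the separate, relaxed molecules of the two sides at ωB97M-V/def2-TZVP//B3LYP-D3(BJ)/def2-SVP in the gas phase that comes to -21.9 kcal/mol.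

Now we go back to the barriers and take the shifts, one level at a time. Beginning with the basis sets, set against B3LYP-D3(BJ)/def2-SVP, B3LYP-D3(BJ)/6-31G(d)//B3LYP-D3(BJ)/def2-SVP lowers the barrier, counted from the reactant at its lowest located minimum, by 1.2 kcal/mol, both in electronic energy in the gas phase. Next, set against B3LYP-D3(BJ)/def2-SVP, B3LYP-D3(BJ)/def2-TZVP//B3LYP-D3(BJ)/def2-SVP lowers the barrier, counted from the reactant at its lowest located minimum, by 1.7 kcal/mol, both in electronic energy in the gas phase. Moving on, set against B3LYP-D3(BJ)/def2-SVP, PBE0-D3(BJ)/def2-SVP//B3LYP-D3(BJ)/def2-SVP raises the barrier, counted from the reactant at its lowest located minimum, by 3.5 kcal/mol, both in electronic energy in the gas phase. Then set against B3LYP-D3(BJ)/def2-SVP, ωB97X-D/def2-SVP//B3LYP-D3(BJ)/def2-SVP raises the barrier, counted from the reactant at its lowest located minimum, by 4.5 kcal/mol, both in electronic energy in the gas phase. Finally, set against B3LYP-D3(BJ)/def2-SVP, ωB97M-V/def2-TZVP//B3LYP-D3(BJ)/def2-SVP raises the barrier, counted from the reactant at its lowest located minimum, by 3.3 kcal/mol, both in electronic energy in the gas phase.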